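Start with what sits on the reacting atoms. The small partner, `[CH:8]#[N+:3][O-:5]`, is a chain of three heavy atoms: C8 carries one hydrogen and nothing else, N3 in the middle bears the formal positive charge, and O5 at the other end bears the negative one. The other partner, `CC(=O)[C:9]1=[CH:4]CCCC1`, is a six-membered carbocycle with one double bond, C9-C4. The two ends of that double bond are dressed differently. C9 carries the acetyl group and has no hydrogen; C4 carries one hydrogen and is flanked by a ring methylene. In the product, `CC(=O)[C@:9]12CCCC[C@H:4]1[O:5][N:3]=[CH:8]2`, C9 has become a quaternary carbon at the junction of two rings, still holding its acetyl group, and C4 is the other junction atom, now attached to oxygen.

Reading the drawn structures side by side gives the list of changes. Two bonds are new: C8-C9 forms, joining the carbon end of the small partner to the acetyl-bearing carbon, and O5-C4 forms, joining the oxygen end to the carbon with the hydrogen. The C8-N3 triple bond is drawn as a double bond in the product, and C9-C4 drops to a single bond. The atoms C8, N3, O5, C4 and C9 close a new five-membered ring fused to the carbocycle, and the same five atoms make up the ring at the transition state, where the calculation has the acetyl carbonyl s-trans to the C9-C4 double bond.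

That leaves several questions for the calculation. How high is the climb? Where along the bond changes does the top lie? How long are the two new bonds there, and how do they stand near the product end? Does anything interrupt the path between the two ends?

Two conventions are needed for the numbers. For the energies, the level is B3LYP-D3(BJ)/def2-SVP in the gas phase and the energies are given in electronic energy, unless something else is named; a barrier is counted from the complex of the two partners. For the bonding, bond orders are Wiberg bond orders in the IAO basis.

On the matter of interruptions, the path has a single stage. As for the location of the top, the transition state lies at 33% of the stretch of the path in which the bonds change, and judged by how far the bond changes have come, the transition state is early.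

The things to look at in the molecule at that place are the two gaps that have to close, from C8 to C9 and from O5 to C4. In the computed path, 33% into the stretch of the path in which the bonds change, the electronic energy at B3LYP-D3(BJ)/def2-SVP in the gas phase stands at 18.0 kcal/mol above the complex of the two partners; C8-C9 is 2.15 Å long (bond order 0.32), O5-C4 is 2.33 Å long (0.24).

The height of the climb itself comes out as a barrier of 18.0 kcal/mol in electronic energy above the complex of the two partners at B3LYP-D3(BJ)/def2-SVP in the gas phase. A single-point energy on the same geometries yields a barrier of 20.3 kcal/mol in electronic energy above the complex of the two partners at ωB97M-V/def2-TZVP//B3LYP-D3(BJ)/def2-SVP in the gas phase.

Each new bond also has a marker of its own on the way across. For the carbon-carbon contact, C8-C9 reaches half of its change at 43% of the stretch of the path in which the bonds change. For the oxygen-carbon contact, O5-C4 reaches half of its change at 53% of that stretch.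

What remains is the product end, where the same two distances and their bond orders are worth reading again next to the energy. Close to the end of the path, 97% into the stretch of the path in which the bonds change, the electronic energy at B3LYP-D3(BJ)/def2-SVP in the gas phase stands at 19.5 kcal/mol below the complex of the two partners; C8-C9 is 1.53 Å long (bond order 0.94), O5-C4 is 1.64 Å long (0.82).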